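How far can a barrier move when the changed group stands beside a reacting atom and on none of them? Begin with the ethoxy member, drawn as `C[c:5]1o[c:9](C)[cH:7][cH:3]1.CCOC[CH:6]=[O:4]>>CCOC[C@H:6]1[C@:5]2(C)O[C@@:9](C)([CH:7]=[CH:3]2)[O:4]1`. Two bonds form: C5-C6 joins a ring carbon to the aldehyde carbon, and C9-O4 joins the opposite ring carbon to the aldehyde oxygen. C6-O4 drops to a single bond. In the ring, C3-C7 rises to a double bond, while C5-C3 and C7-C9 drop to single bonds.

The second member keeps the ring partner `Cc1ccc(C)o1` and replaces the aldehyde `CCOC[CH:6]=[O:4]` with `COCC[CH:6]=[O:4]`. In both aldehydes C6 carries a methylene carbon. That methylene bears the ethoxy group in one member and the methoxymethyl group in the other. The change therefore sits next to C6, an atom that takes on a new bond, and touches no reacting atom directly.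

What has to be known at the outset is the size of the effect, if there is one. Unless the sentence names something else, read every energy as electronic energy at ωB97M-V/def2-TZVP on geometries from B3LYP-D3(BJ)/def2-SVP in the gas phase and every barrier as measured from the separated molecules. Setting the two aldehydes side by side, from the methoxymethyl member to the ethoxy member the barrier in electronic energy above the separated molecules at ωB97M-V/def2-TZVP//B3LYP-D3(BJ)/def2-SVP in the gas phase goes down by 4.5 kcal/mol, from 22.8 kcal/mol to 18.3 kcal/mol.

A barrier alone says nothing about the structure at its top, so the transition states come next. In each member the reacting atoms form a ring of six atoms, endo. The bond orders are of Wiberg's kind, in the IAO basis and the charges are IAO charges, at B3LYP-D3(BJ)/def2-SVP. The changed group stands next to C6, and the bond to ask about at this point is C5-C6, the one reaching that carbon. Has it come further than C9-O4? At the transition state of the ethoxy member, C9-O4 is less advanced than C5-C6. Turning to the other aldehyde, at the transition state of the methoxymethyl member, C9-O4 is less advanced than C5-C6.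

Where along the path do these saddle points stand? The transition state is central in both members. A careful reader still wants the progress of the new bonds, the charges on the four atoms that receive them, and how evenly the bonds change. Do any of these separate the two members? The two members are about the same in the mean share of their change in bond order that the two forming bonds have made, the charge on C5, the charge on C9, the charge on C6, the charge on O4 and the synchronicity, all at the transition state.

Where does each step end? The reaction energy in electronic energy between the separate, relaxed molecules of the two sides at ωB97M-V/def2-TZVP//B3LYP-D3(BJ)/def2-SVP in the gas phase for the methoxymethyl member, -1.6 kcal/mol, is higher than that for the ethoxy member, -3.6 kcal/mol.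

One check remains: what do the barriers look like at the level that supplied the geometries? The barrier in electronic energy above the separated molecules at B3LYP-D3(BJ)/def2-SVP in the gas phase for the methoxymethyl member, 21.9 kcal/mol, is higher than that for the ethoxy member, 16.2 kcal/mol.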